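The drawn reaction, `Cl/C([CH+:5][CH:7]=[CH2:6])=[CH:9]\[c:4]1ccccc1>>ClC1=[CH:5][CH+:7][CH2:6][C@H:9]1[c:4]1ccccc1`, puts a phenyl group on C9 and a chlorine on the carbon next to C9, and C6 is a bare methylene end. The formal positive charge stands on C5 at the left and on C7 at the right. C6-C9 forms, C6-C7 and the bond from C9 to the chlorine-bearing carbon drop to single bonds, and the bond from that carbon to C5 rises to a double bond. The product as drawn holds a five-membered ring.

The step drawn here, read from left to right, is a 4 pi electrocyclic ring closure of a pentadienyl cation.

What has to be known before anyone quotes a barrier for this closure? Which kind of energy is meant? From which minimum does the count begin? Does the figure survive a change of either choice?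

What follows is electronic energy at ωB97M-V/def2-TZVP on geometries from B3LYP-D3(BJ)/def2-SVP in the gas phase wherever nothing else is named, with each barrier counted from the reactant at its lowest located minimum.

The bare electronic energy comes first, and the calculation gives a barrier of 12.3 kcal/mol in electronic energy above the reactant at its lowest located minimum at ωB97M-V/def2-TZVP//B3LYP-D3(BJ)/def2-SVP in the gas phase. That figure treats the nuclei as if they stood still. Zero-point energy is the vibrational energy a molecule retains even in its vibrational ground state. With this term included, the saddle point stands at a barrier of 11.6 kcal/mol in electronic energy with zero-point energy above the reactant at its lowest located minimum at ωB97M-V/def2-TZVP//B3LYP-D3(BJ)/def2-SVP in the gas phase. Going from electronic energy to electronic energy with zero-point energy at B3LYP-D3(BJ)/def2-SVP in the gas phase moves the barrier, counted from the reactant at its lowest located minimum, by 0.7 kcal/mol, which counts as about the same.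

What does enthalpy make of the same saddle point? The answer is a barrier of 11.0 kcal/mol in enthalpy above the reactant at its lowest located minimum at ωB97M-V/def2-TZVP//B3LYP-D3(BJ)/def2-SVP in the gas phase. Going from electronic energy to enthalpy at B3LYP-D3(BJ)/def2-SVP in the gas phase lowers the barrier, counted from the reactant at its lowest located minimum, by 1.3 kcal/mol.

Free energy is the next thing to check, and here the calculation reaches a barrier of 12.7 kcal/mol in free energy (harmonic, 1 atm) above the reactant at its lowest located minimum at ωB97M-V/def2-TZVP//B3LYP-D3(BJ)/def2-SVP in the gas phase. Going from electronic energy to free energy (harmonic, 1 atm) at B3LYP-D3(BJ)/def2-SVP in the gas phase moves the barrier, counted from the reactant at its lowest located minimum, by 0.4 kcal/mol, which counts as about the same.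

Does the treatment of the low modes alter that? The computed value is a barrier of 12.4 kcal/mol in free energy (low modes after Grimme, 1 atm) above the reactant at its lowest located minimum at ωB97M-V/def2-TZVP//B3LYP-D3(BJ)/def2-SVP in the gas phase. Going from electronic energy to free energy (low modes after Grimme, 1 atm) at B3LYP-D3(BJ)/def2-SVP in the gas phase moves the barrier, counted from the reactant at its lowest located minimum, by 0.1 kcal/mol, which counts as about the same.

And what of the standard state? The harmonic treatment comes to a barrier of 12.7 kcal/mol in free energy (harmonic, 1 M) above the reactant at its lowest located minimum at ωB97M-V/def2-TZVP//B3LYP-D3(BJ)/def2-SVP in the gas phase, and the Grimme treatment comes to a barrier of 12.4 kcal/mol in free energy (low modes after Grimme, 1 M) above the reactant at its lowest located minimum at ωB97M-V/def2-TZVP//B3LYP-D3(BJ)/def2-SVP in the gas phase.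

One choice remains to be examined, the zero of the count. Every figure so far starts from the reactant at its lowest located minimum. Where does the path itself begin? The minimum at its reactant end is a starting point of its own, and from there the calculation has a barrier of 5.4 kcal/mol in electronic energy above the minimum at the reactant end of the path at ωB97M-V/def2-TZVP//B3LYP-D3(BJ)/def2-SVP in the gas phase.

Where does the step lead?

The step shows a -20.0 kcal/mol reaction energy in electronic energy between the minima at the two ends of the path at ωB97M-V/def2-TZVP//B3LYP-D3(BJ)/def2-SVP in the gas phase.

The same two minima give a -11.3 kcal/mol reaction energy in electronic energy between the minima at the two ends of the path at B3LYP-D3(BJ)/def2-SVP in the gas phase.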